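`C[N+:9]([B-:8](F)(F)[CH2:3][C:7](c1cccc(F)c1)=[CH2:2])=[CH2:4]`

Six atoms make up the ring that matters in this step: C2, C7, C3, B8, N9 and C4. The step as drawn is `C[N+:9]([B-:8](F)(F)[CH2:3][C:7](c1cccc(F)c1)=[CH2:2])=[CH2:4]>>C[N:9]([B:8](F)F)[CH2:4][CH2:2][C:7](c1cccc(F)c1)=[CH2:3]`. Walk round that ring on the left-hand structure. C4 is a methylene end, double-bonded to N9, which carries a methyl group and a formal positive charge. N9 is bonded to B8, which carries two fluorines and a formal negative charge. B8 holds C3, and C3 is bonded to C7, which bears the fluorinated aryl group and a double bond out to C2, a second methylene end. C2 and C4 stand apart, and they are the open gap in the ring.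

On the right-hand structure, C2-C4 forms and C3-B8 breaks. C7-C3 rises to a double bond, while C2-C7 and N9-C4 each drop to a single bond. The step drawn here, read from left to right, is a transfer of the allyl group from boron to the imine carbon within the adduct of an allylborane with an imine, over a ring of six, giving an aminoborane. At the saddle point the six atoms of the ring lie roughly as in the chair form of cyclohexane.

A chemist planning around this step asks a plain thing: how high is the barrier? One saddle point can carry several honest numbers. Which kind of energy is being quoted? What becomes of the figure at other levels of theory on the same geometries? And how does it respond to a continuum solvent?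

What follows is electronic energy at ωB97M-V/def2-TZVP on geometries from B3LYP-D3(BJ)/def2-SVP in the gas phase, with each barrier counted from the reactant at its lowest located minimum, wherever nothing else is named. The step then has a barrier that comes to 8.3 kcal/mol above the reactant at its lowest located minimum, in electronic energy at ωB97M-V/def2-TZVP//B3LYP-D3(BJ)/def2-SVP in the gas phase.

Now go through the kinds of energy, starting from that bare electronic figure. Zero-point energy is the vibrational energy that a molecule keeps even in its lowest vibrational state. With that term in place, the step has a barrier that comes to 8.6 kcal/mol above the reactant at its lowest located minimum, in electronic energy with zero-point energy at ωB97M-V/def2-TZVP//B3LYP-D3(BJ)/def2-SVP in the gas phase. Enthalpy comes next, with a barrier that comes to 7.9 kcal/mol above the reactant at its lowest located minimum, in enthalpy at ωB97M-V/def2-TZVP//B3LYP-D3(BJ)/def2-SVP in the gas phase. Free energy follows, with a barrier that comes to 9.8 kcal/mol above the reactant at its lowest located minimum, in free energy (harmonic, 1 atm) at ωB97M-V/def2-TZVP//B3LYP-D3(BJ)/def2-SVP in the gas phase. The treatment of the low modes gives a barrier that comes to 9.4 kcal/mol above the reactant at its lowest located minimum, in free energy (low modes after Grimme, 1 atm) at ωB97M-V/def2-TZVP//B3LYP-D3(BJ)/def2-SVP in the gas phase. The standard state is the last choice here, and the harmonic treatment gives a barrier that comes to 9.8 kcal/mol above the reactant at its lowest located minimum, in free energy (harmonic, 1 M) at ωB97M-V/def2-TZVP//B3LYP-D3(BJ)/def2-SVP in the gas phase.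

Next, keep the geometries and change the level. Side by side, the barrier in electronic energy above the reactant at its lowest located minimum in the gas phase, always with the saddle point and the minima on both sides as optimised at B3LYP-D3(BJ)/def2-SVP, comes to 4.1 kcal/mol at B3LYP-D3(BJ)/def2-SVP, 2.9 kcal/mol at B3LYP/6-31G(d), 5.7 kcal/mol at M06-2X/6-31G(d), 7.6 kcal/mol at M06-2X/def2-TZVP and 8.3 kcal/mol at ωB97M-V/def2-TZVP.

Continuum solvent comes last. The barrier, counted from the reactant at its lowest located minimum, rises by 1.5 kcal/mol on the way from the gas phase into a conductor-like polarizable continuum model of acetonitrile, at B3LYP-D3(BJ)/def2-SVP, in electronic energy. The other solvent comes next: the barrier, counted from the reactant at its lowest located minimum, moves by 0.9 kcal/mol on the way from the gas phase into a conductor-like polarizable continuum model of toluene, at B3LYP-D3(BJ)/def2-SVP, in electronic energy: the two values count as about the same.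

Where does the step lead? The step carries a -25.0 kcal/mol reaction energy between the minima at the two ends of the path, in electronic energy at ωB97M-V/def2-TZVP//B3LYP-D3(BJ)/def2-SVP in the gas phase.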